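The same two molecules, `CCCC#[N+][S-]` and `C=Cc1nccs1`, can join in two ways, and the paths differ only in which atom meets which. The first molecule, labelled `CCC[C:6]#[N+:1][S-:5]`, has two atoms that can take up new bonds: the carbon C6, which carries the propyl chain, and the sulfur S5, which stands on N1 at the other end of the row. The second, labelled `c1csc([CH:4]=[CH2:8])n1`, has a vinyl group with two carbons: C4, which carries the thiazole ring, and the methylene end C8.

On the substituted carbon at carbon path, written out as `CCC[C:6]#[N+:1][S-:5].c1csc([CH:4]=[CH2:8])n1>>CCC[C:6]1=[N:1][S:5][CH2:8][C@@H:4]1c1nccs1`, C6-C4 forms and S5-C8 forms. In the product `CCC[C:6]1=[N:1][S:5][CH2:8][C@@H:4]1c1nccs1`, the carbon bearing the thiazole ring is bonded to C6, and the methylene carbon is bonded to sulfur. On the substituted carbon at sulfur path, written out as `CCC[C:6]#[N+:1][S-:5].c1csc([CH:4]=[CH2:8])n1>>CCC[C:6]1=[N:1][S:5][C@@H:4](c2nccs2)[CH2:8]1`, C6-C8 forms and S5-C4 forms. In the product `CCC[C:6]1=[N:1][S:5][C@@H:4](c2nccs2)[CH2:8]1`, the carbon bearing the thiazole ring is bonded to sulfur, and the methylene carbon is bonded to C6. Both products have a five-membered ring. In both, C6-N1 goes from a triple bond as drawn to a double bond, and C4-C8 drops to a single bond.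

Three questions are open. How far have the new bonds come at each transition state? How high is each barrier? Where do the two saddle points differ?

Bond changes come up next, and by bond order is meant the Wiberg bond order in the IAO basis, by charge the IAO charge, at B3LYP-D3(BJ)/def2-SVP. Take the pairing of C6 with C4 and of S5 with C8. In the calculation, the two forming bonds have made 32% of their change in bond order on average at the transition state of the substituted carbon at carbon path. For the pairing of C6 with C8 and of S5 with C4, the two forming bonds have made 26% of their change in bond order on average at the transition state of the substituted carbon at sulfur path. As for the place of these saddle points on the way to the ring, the transition state is early in both paths.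

Now the energies. Energies are given in electronic energy at ωB97M-V/def2-TZVP//B3LYP-D3(BJ)/def2-SVP in the gas phase, unless something else is named, and a barrier is counted from the separated molecules. How high, then, is each barrier? The calculation finds that going from the substituted carbon at carbon path to the substituted carbon at sulfur path raises the barrier in electronic energy above the separated molecules at ωB97M-V/def2-TZVP//B3LYP-D3(BJ)/def2-SVP in the gas phase by 4.6 kcal/mol, from 3.2 kcal/mol to 7.8 kcal/mol. On this comparison, the substituted carbon at carbon path is favoured over the substituted carbon at sulfur path, of the paths computed.

And the products? The reaction energy in electronic energy between the separate, relaxed molecules of the two sides at ωB97M-V/def2-TZVP//B3LYP-D3(BJ)/def2-SVP in the gas phase on the substituted carbon at carbon path, -49.2 kcal/mol, and that on the substituted carbon at sulfur path, -48.9 kcal/mol, are about the same.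

Where, then, do the two transition states differ? How evenly are the two new bonds developing at each saddle point? The synchronicity at the transition state of the substituted carbon at sulfur path, 0.82, is smaller than that at the transition state of the substituted carbon at carbon path, 0.88.

The charges on the atoms of `CCC[C:6]#[N+:1][S-:5]` that take up new bonds come next. At the carbon, the charge on C6 at the transition state of the substituted carbon at carbon path, 0.14 e, is more positive than that at the transition state of the substituted carbon at sulfur path, 0.11 e. At the sulfur, the charge on S5 at the transition state of the substituted carbon at sulfur path, 0.01 e, is more negative than that at the transition state of the substituted carbon at carbon path, 0.04 e.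

The two vinyl carbons carry charge as well. The calculation has -0.19 e on C4 at the transition state of the substituted carbon at carbon path and -0.28 e on C8. The rival saddle point shows -0.14 e on C4 at the transition state of the substituted carbon at sulfur path and -0.31 e on C8.

For the method behind the optimised geometries, the barrier in electronic energy above the separated molecules at B3LYP-D3(BJ)/def2-SVP in the gas phase on the substituted carbon at carbon path, -1.7 kcal/mol, is lower than that on the substituted carbon at sulfur path, 1.4 kcal/mol.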